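We write the step on the board and read it slowly: `CC(C)O[C:1]([N-:8][N+:4]#[C:2]C)=[C:7](C)[CH3:3]>>CC(C)O/[C:1](=[N:8]/[N:4]=[CH:2]/C)[C:7](C)=[CH2:3]`. C1 carries an isopropoxy group, is bonded to N8 and stands in a double bond to C7. C7 bears two methyl groups as drawn; one of them is C3, and H3 is one of its hydrogens. At the other end of the chain, C2 carries a methyl group and stands in a triple bond to N4. N4 holds the formal positive charge, and N8 holds the formal negative charge.

Now we compare the two sides. H3 leaves C3 and arrives on C2, so the H3-C2 bond forms and the H3-C3 bond breaks. On the way, C3-C7 rises to a double bond, C7-C1 drops to a single bond and C1-N8 rises to a double bond, while N4-C2 goes from a triple to a double bond. The step drawn here, read from left to right, is a [1,6] shift of hydrogen from a methyl group, cis to the dipole on the far carbon of the vinyl group, to the nitrile carbon of an N-vinyl nitrile imine, giving an azine. This shift is one of two rival steps of this nitrile imine, and this calculation does not show it to beat the other, ring closure to a 4H-pyrazole; with an alkoxy group on its inner carbon the product has an azine's skeleton, but strictly it is a hydrazonate ester.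

The saddle point and the minima on both sides were optimised at B3LYP-D3(BJ)/def2-SVP, and every other level here is a single point on those structures. How high does this saddle point stand above the reactant? And how far does that number differ from level to level? The setting, unless another is named: electronic energy, B3LYP-D3(BJ)/def2-SVP, the gas phase, with a barrier measured from the reactant at its lowest located minimum.

We take the shifts before the barriers, beginning with the other B3LYP level: from B3LYP-D3(BJ)/def2-SVP to B3LYP/6-31G(d)//B3LYP-D3(BJ)/def2-SVP the barrier, counted from the reactant at its lowest located minimum, moves by 0.2 kcal/mol: the two values count as about the same; both barriers are in electronic energy in the gas phase. We turn next to a different name on the board: from B3LYP-D3(BJ)/def2-SVP to M06-2X/def2-TZVP//B3LYP-D3(BJ)/def2-SVP the barrier, counted from the reactant at its lowest located minimum, rises by 5.2 kcal/mol; both barriers are in electronic energy in the gas phase. Two levels remain on the board. From B3LYP-D3(BJ)/def2-SVP to ωB97M-V/def2-TZVP//B3LYP-D3(BJ)/def2-SVP the barrier, counted from the reactant at its lowest located minimum, rises by 2.9 kcal/mol; both barriers are in electronic energy in the gas phase. From B3LYP-D3(BJ)/def2-SVP to ωB97X-D/def2-TZVP//B3LYP-D3(BJ)/def2-SVP the barrier, counted from the reactant at its lowest located minimum, rises by 2.8 kcal/mol; both barriers are in electronic energy in the gas phase.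

With the shifts written down, we add the barriers themselves: with the saddle point and the minima on both sides kept as optimised at B3LYP-D3(BJ)/def2-SVP, the barrier in electronic energy above the reactant at its lowest located minimum in the gas phase comes to 21.1 kcal/mol at B3LYP-D3(BJ)/def2-SVP, 20.9 kcal/mol at B3LYP/6-31G(d), 26.3 kcal/mol at M06-2X/def2-TZVP, 24.0 kcal/mol at ωB97M-V/def2-TZVP and 23.9 kcal/mol at ωB97X-D/def2-TZVP.

Now we look at the far end of the path, where the product stands against the reactant. Our row on the board opens with a reaction energy of -26.6 kcal/mol in electronic energy between the reactant and the product, each at its lowest located minimum at B3LYP-D3(BJ)/def2-SVP in the gas phase. Beside it we write a reaction energy of -29.5 kcal/mol in electronic energy between the reactant and the product, each at its lowest located minimum at B3LYP/6-31G(d)//B3LYP-D3(BJ)/def2-SVP in the gas phase. The next entry is a reaction energy of -29.1 kcal/mol in electronic energy between the reactant and the product, each at its lowest located minimum at M06-2X/def2-TZVP//B3LYP-D3(BJ)/def2-SVP in the gas phase. Then comes a reaction energy of -33.3 kcal/mol in electronic energy between the reactant and the product, each at its lowest located minimum at ωB97M-V/def2-TZVP//B3LYP-D3(BJ)/def2-SVP in the gas phase. The row closes with a reaction energy of -29.8 kcal/mol in electronic energy between the reactant and the product, each at its lowest located minimum at ωB97X-D/def2-TZVP//B3LYP-D3(BJ)/def2-SVP in the gas phase.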